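As drawn, `c1c(cc(cc1F)C[N:8]1C[C@@H](c2nnn[nH]2)CCC1)Br.[CH3:6][Br:5]>>Fc1cc(Br)cc(C[N@+:8]2([CH3:6])CCC[C@H](c3nnn[nH]3)C2)c1.[Br-:5]` involves two reacting centres. One is the ring nitrogen N8 of the substrate, which bears three carbon substituents: a methylene group carrying a benzene ring with fluorine and bromine on it, and two methylene groups of its own ring. The other is C6 of the bromomethane, which bears three hydrogens and Br5. One of the ring methylene groups links N8 to the carbon bearing the tetrazole ring. Two bonds have to change: N8-C6 forms and C6-Br5 breaks. In the product N8 carries four carbon substituents and a formal positive charge, and Br5 is a bromide anion.

As drawn, the step is a displacement of halide from an alkyl halide by a tertiary amine.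

The forecaster reasoned that two neutral partners would form an ion pair with nothing to stabilise the growing charges. It expected the nitrogen to be a fairly good nucleophile because its three alkyl-type substituents should raise its lone pair. The forecaster thought the aryl ring with its fluorine and bromine would withdraw slightly. It thought the dipole of the tetrazole ring might offer some electrostatic stabilisation. For the geometry, the forecaster pictured a late transition state. It expected C6-Br5 to be stretched well beyond its normal length. N8-C6 should be clearly longer than its final length.

For reference, the calculation finds C6-Br5 measuring 1.94 Å at the path's start and N8-C6 measuring 1.50 Å at the path's product end. The optimised saddle point shows 1.94 Å for N8-C6 and 2.48 Å for C6-Br5 at the transition state, with an angle N8-C6-Br5 of 177° at the saddle. For the forming bond, the blind guess of 2.03 Å for N8-C6 at the saddle point lay 0.09 Å too long. The guess of 2.48 Å for C6-Br5 was right to the printed digit.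

Charges and Wiberg bond orders stem from GFN2-xTB. The same structure has an N8-C6 bond order of 0.39 at the transition state and a C6-Br5 bond order of 0.55. Which partner gives electrons? The substrate has given up charge at the saddle point, and the bromomethane has taken up charge at the saddle point.

How high does this saddle point lie? Numbers mean gas-phase electronic energy, counted from the complex of both partners, unless noted. Behind the structures and energies stands a neural network potential named OrbMol v2. For this step the computation yields a barrier of 33.8 kcal/mol. The blind forecast of 19.0 kcal/mol for the barrier was 14.8 kcal/mol too low. A single starting conformer underlies the barrier. The potential was trained to match ωB97M-V in def2-TZVPD.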